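The first reaction is drawn as `C[C:2](N)=[O:11].N#[C:10][O:6]N>>C[C:2](N)([O:11][C:10]#N)[O:6]N`, and the second reaction as `C[NH:5]/[N:3]=[C:13](\N)O.N=[C:1]=[NH:7]>>[H]/N=[C:1](/[NH2:7])[C:13](N)(O)/[N:3]=[N:5]/C`.

Four atoms carry labels in the first reaction, two in each starting molecule. One molecule is an amide. C2 is its carbonyl carbon, which bears a methyl group and an amino group, and O11 is the carbonyl oxygen, joined to C2 by a double bond. The other molecule is a short chain of four heavy atoms with a cyano group at one end and an amino group at the other. C10 is the carbon of the cyano group, triple-bonded to the nitrogen that ends the chain. O6 is the oxygen in the middle, singly bonded to C10 on one side and to the amino nitrogen on the other.

Five atoms carry labels in the second reaction, three in one starting molecule and two in the other. The molecule with three labels is a chain of two nitrogens and a carbon. N5 is the nitrogen at one end: it bears a methyl group and the hydrogen H5, and a single bond joins it to N3. N3 is the middle atom of the chain, joined to C13 by a double bond. C13 is the carbon at the other end, and it bears an amino group and a hydroxyl group. The molecule with two labels has three heavy atoms in a row. C1 is the central carbon, with a double bond to a nitrogen on each side. N7 is one of these two nitrogens, and each of them bears one hydrogen.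

Now the changes in the first reaction, which joins its two molecules into one. Here C2-O6 forms and O11-C10 forms, while O6-C10 breaks in the same step. C2-O11 drops to a single bond. The four atoms C2, O11, C10 and O6 are the whole of the change, and the reacting atoms form a ring of four atoms at the transition state.

The product holds what neither starting molecule had. C2 now bears four single bonds, to the methyl carbon, the amino nitrogen, O11 and O6. O11 carries the cyano group, with C10 still triple-bonded to its nitrogen. O6 keeps its amino group and now stands on C2. The carbonyl group is gone, and the cyano group has changed oxygen. Seven bonds to hydrogen stand on the left of the arrow, five in the amide and two on the other amino group, and the same seven stand on the right, none of them touched.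

Now the second reaction, which also joins two molecules into one. Here C13-C1 forms, a carbon-carbon bond that links the two starting molecules. N7-H5 forms and N5-H5 breaks, and with that H5 passes from N5 to N7. Three bonds change their order without forming or breaking. C1-N7 drops to a single bond. N3-N5 rises to a double bond. C13-N3 drops to a single bond. The six atoms C13, C1, N7, H5, N5 and N3 take part, and the reacting atoms form a ring of six atoms at the transition state.

This product too shows what was absent at the start. C13 now bears four single bonds, to the amino nitrogen, the hydroxyl oxygen, N3 and C1. C1 keeps one double bond, to the unlabelled nitrogen with its hydrogen, and N7 has become an amino nitrogen with two hydrogens. N3 and N5 now share a double bond, with the methyl group still on N5. Nine bonds to hydrogen stand on the left of the arrow, seven in the molecule with the methyl group and two in the other, and nine stand on the right. Of these, N5-H5 is lost and N7-H5 is a new bond.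

Side by side, the two drawings share a shape of change. Each has two bonds that form and one bond that breaks. In each, a carbon that starts with a double bond ends with four single bonds, and in each a group passes between two atoms of the same element: a cyano group from oxygen to oxygen in the first reaction, a hydrogen from nitrogen to nitrogen in the second reaction. No atom on either drawing carries a formal charge.

The drawings also part in much else. The first reaction links its molecules through carbon-oxygen bonds, the second reaction through a carbon-carbon bond. The first reaction has one bond that changes order alone, the second reaction three. The ring of reacting atoms counts four in the first reaction and six in the second reaction, and a hydrogen stands in the ring of the second reaction alone. The first reaction has eight heavy atoms, the second reaction nine. The second reaction ends with a nitrogen-nitrogen double bond, and the first reaction ends with its cyano group intact.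

Read across the two drawings, one or more of the bonds that form or break in the second reaction end at a hydrogen atom, in the first reaction none does; both start from two molecules and end as one; the two are paired because their electronic barriers lie within 5.0 kcal/mol, their heavy atoms within three, they share no molecule and are not of one class.

Each barrier is counted from the separated molecules; all stand at ωB97M-V/def2-TZVP on geometries from B3LYP-D3(BJ)/def2-SVP in the gas phase. Zero-point and thermal terms come from a frequency calculation at B3LYP-D3(BJ)/def2-SVP, at 298.15 K.

The barrier of the first reaction, kind by kind, in kcal/mol: 43.1 (electronic energy), 44.8 (with zero-point energy), 43.5 (enthalpy), 58.5 (free energy, harmonic, 1 atm), 56.3 (free energy, low modes after Grimme, 1 M).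

For the second reaction, in kcal/mol: 39.0 in electronic energy, 37.6 with zero-point energy, 36.9 as an enthalpy, 49.4 as a free energy (harmonic, 1 atm), 47.5 as a free energy (low modes after Grimme, 1 M).

At 298.15 K a move of the standard state from 1 atm to 1 M takes 1.9 kcal/mol (RT ln 24.46) off both free-energy barriers: two molecules become one saddle point in each reaction. What is left of the last step once the standard state is set aside, -0.3 in the first reaction and 0.0 kcal/mol in the second, is the low modes' treatment after Grimme.

In electronic energy the first reaction's barrier is the higher by 4.1 kcal/mol, in free energy (low modes after Grimme, 1 M) by 8.8 kcal/mol: the gap has grown by 4.7 kcal/mol. Step by step, the first reaction's barrier less the second's changes by +3.1 with zero-point energy, by -0.6 on the way to enthalpy, by +2.5 on the way to free energy and by -0.3 kcal/mol in the last step: together +4.7 kcal/mol, from +4.1 kcal/mol in electronic energy to +8.8 kcal/mol in free energy (low modes after Grimme, 1 M); a plus raises the first reaction's barrier against the second's. Of the four steps zero-point energy moves the gap most; in 57 of every 100 pairs of this kind (a hydrogen at the changing bonds in one reaction alone; both from two molecules to one) drawn as this one is, computed alike, in which one step leads at all, the same step leads; what zero-point energy gives, the step to enthalpy takes back in part. Zero-point energy shifts the second reaction's barrier by -1.4 and the first reaction's by +1.7 kcal/mol; 3.1 kcal/mol lies between the two steps, and the lower one is the second reaction's.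

The bond N5-H5 sits at the end of the chain that carries the methyl group, on the nitrogen next to N3.

In the calculation, above 2,500 cm-1 the first reaction has seven modes in the two separate molecules and seven at the saddle point, the second nine and eight; in both the first count equals the number of bonds to hydrogen atoms; in the second reaction one bond to hydrogen breaks, N5-H5, and one such mode is missing at the saddle point; in the first reaction none breaks and none is missing.

Across both drawings, methyl and amino groups carry bonds to hydrogen, with a hydroxyl group beside them in the second reaction; of the two zero-point steps the modes above 2,500 cm-1 give -0.3 in the first reaction and -5.3 kcal/mol in the second, 5.0 kcal/mol apart, the lower in the second reaction; all other modes together give +2.0 in the first and +3.9 kcal/mol in the second.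

Beside the cyano group that changes oxygen in the first reaction stands the hydrogen that changes nitrogen in the second reaction, and in this pair, as in 67 of 100 of its kind, the lower zero-point step is that of the reaction with a hydrogen among the atoms whose bonds form or break; here every pair of the kind is counted, whichever step leads, and only the two zero-point steps are compared.

The modes above 2,500 cm-1 are the stretches of the bonds to hydrogen; in the second reaction the hydrogen whose bond breaks has no such stretch at the saddle point, and that stretch's zero-point energy comes off the barrier; of the 5.0 kcal/mol that the modes above 2,500 cm-1 put between the two zero-point steps, all other modes together take back 1.9 kcal/mol.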